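`CC(=O)[CH:2]=[N+:3]=[N-:6].C[C:7](C1CC1)=[S:1]`

An acetyl group and one hydrogen sit on C2, the diazo carbon in `CC(=O)[CH:2]=[N+:3]=[N-:6].C[C:7](C1CC1)=[S:1]>>CC(=O)[C@H:2]1[N:3]=[N:6][C@:7](C)(C2CC2)[S:1]1`, while a methyl group and a cyclopropyl group sit on C7, the thiocarbonyl carbon. As drawn, from left to right, this step is a 1,3-dipolar cycloaddition of a diazo compound to a thiocarbonyl group. The carbonyl carbon of the acetyl group is bonded directly to C2, and one carbon of the three-membered cyclopropyl ring is bonded directly to C7. The diazo compound `CC(=O)[CH:2]=[N+:3]=[N-:6]` offers the chain C2, N3, N6, with the formal positive charge on N3 and the formal negative charge on N6. The thiocarbonyl compound `C[C:7](=[S:1])C1CC1` offers the double bond S1-C7. Two bonds form: C2-S1 joins the diazo carbon to sulfur, and N6-C7 joins the terminal nitrogen to the thiocarbonyl carbon. C2-N3 drops to a single bond, and S1-C7 drops to a single bond. In the product `CC(=O)[C@H:2]1[N:3]=[N:6][C@:7](C)(C2CC2)[S:1]1` the formal charges on N3 and N6 are gone, and C2, N3, N6, C7 and S1 make up a five-membered ring. C2 and C7 are both stereocentres in the product, with the configurations as drawn. The level is B3LYP-D3(BJ)/def2-SVP throughout, and the kind of energy is electronic; the structures are the gas-phase ones throughout, and a solvent model is laid on them in single-point calculations; barriers are heights above the separated molecules. From the gas phase to a conductor-like polarizable continuum model of toluene this step's barrier goes from 8.0 kcal/mol to 9.3 kcal/mol: the change of medium shifts the barrier by +1.3 kcal/mol. Taking the 46 counted steps of the class together, the same change of medium shifts the barrier by +0.9 kcal/mol in the median, and by +0.4 kcal/mol to +1.4 kcal/mol in eight of ten; this step, itself counted, lies within that span. For a further step that belongs to this class, the class's rule gives that step's barrier in the conductor-like model of toluene as the one in the gas phase plus 0.9 kcal/mol; the margin on that is 0.5 kcal/mol (so far does the span reach from its median); the margin tells how well the one medium's barrier can stand in for the other's, nothing on the continuum model's accuracy; at 0.5 kcal/mol the margin is over half of the median's 0.9 kcal/mol: the rule says which way the barrier shifts rather than how far. On the present step 8.0 kcal/mol plus 0.9 kcal/mol comes out at 8.9 kcal/mol; the calculation in the conductor-like model of toluene gives 9.3 kcal/mol, so that 0.4 kcal/mol lies between the two, inside the margin; without the 0.9 kcal/mol of the rule the gap is 1.3 kcal/mol.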